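`CC(C)(C)[N+:9](=[CH2:5])[O-:2].Br[C:4]#[CH:1]>>CC(C)(C)[N:9]1[CH2:5][CH:1]=[C:4](Br)[O:2]1`.

`CC(C)(C)[N+:9](=[CH2:5])[O-:2].C[C:4]#[CH:1]>>CC(C)(C)[N:9]1[CH2:5][CH:1]=[C:4](C)[O:2]1`.

The two reactions drawn here belong to one class: read from left to right, each is a 1,3-dipolar cycloaddition of a nitrone to an alkyne.

The nitrone is common to both reactions: N9 carries a tert-butyl group and the formal positive charge, has a double bond to the methylene carbon C5 and a single bond to O2, and O2 carries the formal negative charge. C5, N9 and O2 are the three nitrone atoms that react. The partner in each member is a terminal alkyne, with a triple bond between C1, which carries hydrogen, and C4. Two bonds form in both members, C5-C1 and O2-C4: the methylene end of the nitrone joins the alkyne's terminal carbon, and the oxygen end joins the substituted carbon. C5-N9 drops to a single bond and C1-C4 drops to a double bond. The one group that changes sits directly on C4, an atom that gains a bond: a bromine atom in the bromo member, whose alkyne is bromoethyne, and a methyl group in the methyl member, whose alkyne is propyne. Each product is a neutral five-membered ring of N9, C5, C1, C4 and O2, with the tert-butyl group on N9 and the varied group on the doubly bonded C4, next to O2.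

No structure is optimised anew for the other kind of energy: geometries and harmonic frequencies are those of B3LYP-D3(BJ)/def2-SVP; no lower barrier is named where the two lie within 1.0 kcal/mol; the zero of both barriers is the separated molecules; every barrier below is computed at B3LYP-D3(BJ)/def2-SVP in the gas phase; the zero-point-corrected energy is the electronic energy plus the zero-point energy of the harmonic vibrations.

In electronic energy the calculation gives 7.3 kcal/mol for the bromo member and 8.5 kcal/mol for the methyl member: the two lie 1.2 kcal/mol apart, and the bromo member has the lower barrier.

For the bromo member the barrier in the zero-point-corrected energy is 8.3 kcal/mol, for the methyl member it is 9.8 kcal/mol; the bromo member's is the lower by 1.5 kcal/mol.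

The barriers move by +1.0 kcal/mol for the bromo member and by +1.3 kcal/mol for the methyl member between electronic energy and the zero-point-corrected energy; the gap between the two, counted as the methyl member's barrier less the bromo member's, changes from +1.2 kcal/mol to +1.5 kcal/mol, by 0.3 kcal/mol.

With 266 pairs of 274 reactions of this class counted, a gap moves by 0.1 kcal/mol in the median where a barrier moves by 1.2 kcal/mol (sizes alone), and by 0.3 kcal/mol or less in eight pairs of ten; 183 of the pairs have a gap that is called in electronic energy: in the zero-point-corrected energy the order is kept in 178 of these, turned round in none and too close to call in 5; this pair is one of those counted.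

For a further pair of this class, carry the gap over from electronic energy to the zero-point-corrected energy unchanged and allow 0.3 kcal/mol, which covers eight cases of ten; against a gap's 0.1 kcal/mol, a barrier's own median move is 1.2 kcal/mol: twice as much or more; what is counted is how the change of the kind of energy carries through a pair, not the error of the harmonic treatment.

This pair's gap moves by 0.3 kcal/mol, within the 0.3 kcal/mol that eight of ten keep; the pair's order holds: the bromo member has the lower barrier in electronic energy and in the zero-point-corrected energy.

How often such an estimate holds was counted on some computed cases of the class; for further cases it may hold less often.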